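Look at the groups around the reacting atoms in this step: `c1(=N\C)/cc2c([C@H]3CC[C@@]4(C)[C@@H](CC[C@@H]4O)[C@@H]3CC2)c[c:4]c1OC[CH:2]=[CH2:9]>>C1[C@H]2[C@@H]3CC[C@@H]([C@@]3(C)CC[C@@H]2c2c[c:4]3c(OC[C@@H:2]3[CH2:9])/c(=N\C)cc2C1)O`. What do you see on the left? C4 is a ring carbon that carries the radical and bears no hydrogen. Its neighbour in the ring bears the oxygen of the allyl group. The next ring atom along bears the methyl imine group. C2 is the inner carbon of the allyl double bond, and C9 is its terminal methylene. Which bonds change? C2-C4 forms, and C9-C2 drops to a single bond. In the product, C9 carries the radical.

Read left to right, the step is a five-membered ring closure by an aryl radical on an allyl group.

What would you forecast from the drawing alone? The forecaster reasoned that the radical at C4 should behave as a very reactive sigma radical. It expected the step to trade a pi bond for a strong sigma bond. It concluded that the step should be strongly exothermic, and it expected an early transition state. The forecaster expected the allyl group to pay a small cost for rotating into position. It thought the steroid skeleton should have almost no effect. It expected the imine group to alter the ring electronics only modestly.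

So how far apart are the two carbons at the transition state? The optimised structure shows C2-C4 of length 2.37 Å in the transition state, and you can set beside it C2-C4 at 1.53 Å at the product end of the path.

The blind forecast of 2.32 Å for C2-C4 in the transition structure is 0.05 Å shorter than the calculated value.

And the allyl double bond? Here you read C9-C2 at 1.32 Å at the path's reactant end, C9-C2 at 1.34 Å at the transition state and C9-C2 at 1.48 Å at the product end.

What is the barrier? A word on the energies comes in here: values are gas-phase electronic energy, counted from the reactant-side minimum. Behind the energies and geometries stands OrbMol v2, which is a neural network potential. For this step you get a barrier that comes to 2.7 kcal/mol. The barrier is that of one initial conformer.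

The blind forecast of 6.0 kcal/mol for the barrier lies 3.3 kcal/mol over the calculated value.

And the overall energy of the step? The computation yields a reaction energy that comes to -28.0 kcal/mol from one end of the path to the other. The potential was trained to match ωB97M-V/def2-TZVPD.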